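One carbon-carbon bond joins an imine carbon to an aldehyde carbon in the first molecule, and the alkene of the second molecule carries a methyl group at one end and an amino group at the other: `[H]/N=[CH:1]\[CH:2]=O.C/[CH:8]=[CH:7]\N>>[H]/N=[CH:1]\[C@@H:8](C)[C@@H:7](N)[CH:2]=O`. The steps classed with this one are steps that start from two molecules, taken from a public data set and computed anew; they share one pattern of bonds with it: two carbon-carbon bonds form, a carbon-carbon bond breaks and a carbon-carbon double bond becomes a single bond. The sorting looks at the changing bonds and at which of them share an atom, at nothing beyond in the molecules; the members hold up to 10 non-hydrogen atoms.

Which atom bears what at the start? C1 is the imine carbon, with one hydrogen and a double bond to a nitrogen that holds one hydrogen. C2 is the aldehyde carbon, with one hydrogen and a double bond to oxygen. On the alkene, C8 holds the methyl group and C7 the amino group, and each of the two holds one hydrogen.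

Which bonds change? C7-C2 and C8-C1 form, C2-C1 breaks, and C7-C8 drops to a single bond. At the saddle point the reacting atoms C1, C2, C7 and C8 form a ring of four atoms.

What is new in the product? In `[H]/N=[CH:1]\[C@@H:8](C)[C@@H:7](N)[CH:2]=O` the carbon chain runs C1, C8, C7, C2. C8 now bears the methyl group, a hydrogen and the imine carbon; C7 bears the amino group, a hydrogen and the aldehyde carbon. Both C7 and C8 are stereocentres as drawn.

In this class two molecules meet at the saddle point; its barriers here are measured from the separated molecules, at B3LYP-D3(BJ)/def2-SVP, gas phase, on that level's own geometries and harmonic frequencies. The energy that vibrations keep at absolute zero, the zero-point energy, differs between starting point and saddle point: that difference is added to the electronic barrier. This step's barrier is 57.6 kcal/mol in electronic energy and 58.3 kcal/mol with zero-point energy: a correction of +0.7 kcal/mol. The class is counted over 186 steps: their median correction is +0.9 kcal/mol, and four in five of them fall between +0.1 kcal/mol and +1.5 kcal/mol; the step told here lies inside that range. Adding 0.9 kcal/mol to the electronic barrier of each of these steps gave the one with zero-point energy to within 0.8 kcal/mol in at least four cases in five: the margin to keep. Checked on this step itself: 58.5 kcal/mol from the rule, 58.3 kcal/mol from the calculation, a distance of 0.2 kcal/mol, inside the margin.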